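Which groups sit on or next to the reacting atoms in `CO/[CH:6]=[CH:5]/[CH:1]=[CH2:3].C[C:8](C1CC1)=[S:4]>>CO[C@H:6]1[CH:5]=[CH:1][CH2:3][S:4][C@@:8]1(C)C1CC1`? As drawn, from left to right, this step is a hetero-Diels-Alder reaction of a diene with a thiocarbonyl compound.

The left side answers this. The diene `[CH2:3]=[CH:1]/[CH:5]=[CH:6]/OC` is an open chain of four carbons, C6, C5, C1 and C3, with one double bond C6-C5 and another C1-C3. C6 carries a methoxy group and one hydrogen, C5 and C1 carry one hydrogen each, and C3 is a methylene end. The thiocarbonyl compound `C[C:8](=[S:4])C1CC1` has its double bond between C8 and S4. C8 carries a methyl group and a cyclopropyl group and has no hydrogen.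

Which bonds are new on the product side, and which are gone? Two bonds form, C6-C8 and C3-S4. None breaks outright: C6-C5, C1-C3 and C8-S4 each drops to a single bond, and C5-C1 rises to a double bond.

What stands on the right? The single product `CO[C@H:6]1[CH:5]=[CH:1][CH2:3][S:4][C@@:8]1(C)C1CC1` is a ring of six atoms, five carbons and one sulfur, running C6, C5, C1, C3, S4, C8. C6 and C8 are stereocentres, each drawn with a defined configuration.

Reaction energies are differences between the separate, relaxed molecules of the two sides; the energies are electronic, in the gas phase; the geometries come from B3LYP-D3(BJ)/def2-SVP and stay the same at both levels. At M06-2X/def2-TZVP this step's reaction energy is -26.7 kcal/mol; at ωB97M-V/def2-TZVP it is -29.6 kcal/mol: a shift of -2.9 kcal/mol. In this class, with 160 steps counted, shifts run from -4.3 kcal/mol to -1.4 kcal/mol in eight cases of ten, with a median of -2.8 kcal/mol; not among those counted, this step lies inside that span. As to a further step of the class, the class's rule gives that step's reaction energy at ωB97M-V/def2-TZVP as the one at M06-2X/def2-TZVP less 2.8 kcal/mol, give or take 1.5 kcal/mol, that span's farthest reach from its median; such a margin covers the move from one level to the other and says nothing of the error left at the second; a margin of more than half the median (1.5 kcal/mol on 2.8 kcal/mol) leaves the sign of the shift settled in eight cases of ten and its size open between -4.3 kcal/mol and -1.4 kcal/mol: what carries over is which way, not how far. Worked on this step, -26.7 kcal/mol less 2.8 kcal/mol makes -29.5 kcal/mol, where ωB97M-V/def2-TZVP gives -29.6 kcal/mol; the difference, 0.1 kcal/mol, is inside the margin; the rule aside, 2.9 kcal/mol separates the value at M06-2X/def2-TZVP from the value at ωB97M-V/def2-TZVP.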